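Let's begin with what the forecaster could see and what it could not. It had the drawn structures, the two bonds that change, the level and the medium, and it had no number from the calculation. You sit in the same seat now. Here is the reaction as drawn: `[H]/N=C1\CC(C)[CH:6](C)[N:4]1C>>[H]/N=C1\C[C@H](C)[C-:6](C)[N@H+:4]1C`.

What can you read off it? The ring has five members: four carbons and one nitrogen. One ring carbon carries an imine group outside the ring, and the ring nitrogen is bonded to that carbon. C6 and N4 are direct neighbours in the ring, and each of them bears a methyl group. Which bonds change? H6 moves from C6 to N4: C6-H6 breaks and N4-H6 forms, and no other bond changes. On the right-hand side C6 carries a formal negative charge and N4 a formal positive charge.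

How would you reason from here? The forecaster reasoned that the carbanion at C6 would have no conjugating acceptor to lean on. It argued that placing the positive charge on N4 would sacrifice the delocalization of the amidine lone pair toward the imine carbon. The forecaster concluded that the product would lie well above the reactant, and that the transition state should lie late, close to the product in geometry and in energy. What about the path itself? The forecaster pictured the hydrogen passing over the carbon-nitrogen bond in a three-membered arrangement. Both partial bonds would be bent away from linear, and that should add to the penalty already paid in the product. The forecaster guessed a figure for the barrier on these grounds. For a late saddle point the forecaster expected C6-H6 to be stretched and N4-H6 to be already short. It reasoned that the hydrogen should have mostly transferred by then.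

Now open the calculation. The level is ωB97M-V/def2-TZVP//B3LYP-D3(BJ)/def2-SVP in the gas phase and the energies are given in electronic energy, unless something else is named; a barrier is counted from the minimum at the reactant end of the path. The path has a single stage, with a single imaginary frequency of 1184i cm-1. How high does the other end of the path lie? The computed answer is a reaction energy in electronic energy between the minima at the two ends of the path at ωB97M-V/def2-TZVP//B3LYP-D3(BJ)/def2-SVP in the gas phase that comes to 75.8 kcal/mol. And the climb to the saddle point? Here the calculation gives a barrier of 89.6 kcal/mol in electronic energy above the minimum at the reactant end of the path at ωB97M-V/def2-TZVP//B3LYP-D3(BJ)/def2-SVP in the gas phase. The blind forecast of 72.0 kcal/mol for the barrier in electronic energy above the minimum at the reactant end of the path at ωB97M-V/def2-TZVP//B3LYP-D3(BJ)/def2-SVP in the gas phase lies 17.6 kcal/mol under the calculated value.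

Next comes the geometry, and you can start with the bond that breaks. C6-H6 runs from C6-H6 at 1.11 Å at the reactant end of the path to C6-H6 at 1.51 Å at the transition state. The forecast of 1.42 Å for C6-H6 is 0.09 Å shorter than the calculated value and counts as a hit. Turn now to the bond that forms. The computed values for N4-H6 are N4-H6 at 1.02 Å at the product end of the path and N4-H6 at 1.11 Å at the transition state. The forecast of 1.28 Å for N4-H6 is 0.17 Å longer than the calculated value.

Which bond does the stretching fall on? In the calculation, C6-H6 makes up 77% of the stretching of the two forming and breaking bonds in the imaginary mode, while N4-H6 makes up 23% of the stretching of the two forming and breaking bonds in the imaginary mode.

To weigh how far the bonds have come, you need the measure: charges are IAO charges and bond orders are Wiberg bond orders in the IAO basis, at B3LYP-D3(BJ)/def2-SVP. Start with the carbon, where the calculation has 0.01 e on C6 at the reactant end of the path and then -0.27 e on C6 at the transition state. The migrating hydrogen carries 0.11 e on H6 at the reactant end of the path and then 0.30 e on H6 at the transition state. The nitrogen shows -0.18 e on N4 at the reactant end of the path and then -0.19 e on N4 at the transition state.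

The bonds themselves show an N4-H6 bond order of 0.59 and a C6-H6 bond order of 0.27. How far along the way is that? N4-H6 stands at 68% of its change in bond order, and C6-H6 stands at 72% of its change in bond order. The two forming and breaking bonds have made 70% of their change in bond order on average. The blind forecast that the transition state would be late holds: the saddle point is late.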